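As drawn in `Fc1cccc([N:2]=[N+:4]=[N-:9])c1.N#CC[CH:8]=[CH2:6]>>N#CC[C@H:8]1[N:9]=[N:4][N:2](c2cccc(F)c2)[CH2:6]1`, the azide carries a benzene ring on N2, and that ring holds one fluorine, meta to the ring carbon joined to N2. N4 stands between N2 and N9, with a formal positive charge on N4 and a formal negative charge on the terminal atom N9, which bears no group. The other molecule is a nitrile with a terminal alkene. Its alkene carbon C6 is an unsubstituted methylene end, whereas C8 bears one hydrogen and a cyanomethyl group, whose methylene carbon stands between C8 and the cyano group. The two molecules join through the two ends of the azide and the two alkene carbons. At one pair of ends the new bond N2-C6 forms, linking the aryl-bearing nitrogen to the methylene end. At the other pair the new bond N9-C8 closes, linking the terminal nitrogen to the substituted carbon. C6-C8 drops to a single bond, and N2-N4 drops to a single bond. The new ring in the product has five atoms, three of them nitrogen and two carbon, and it carries no formal charge. N2 now bears three single bonds, C6 is a ring methylene, and C8 is a stereocentre.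

33 reactions that we have computed ourselves make up a card (the numbers of one class's reactions, counted together) of this reaction's class: each is, as drawn, a 1,3-dipolar cycloaddition of an azide to an alkene; they all pair an azide with a monosubstituted alkene; where a reaction has more than one path, the card counts the one that bonds the substituted carbon of the alkene to the terminal nitrogen of the azide. All energies here are electronic, at ωB97M-V/def2-TZVP//B3LYP-D3(BJ)/def2-SVP in the gas phase, and a barrier is measured from the separated molecules. With 18.4 kcal/mol as their median, eight of ten of the card's barriers fall between 16.0 kcal/mol and 23.8 kcal/mol. Tried on its own members, each left out in turn, the median of the others misses the calculated barrier by 2.7 kcal/mol on the mean; 45% of these estimates lie within two kcal/mol. For this reaction the estimate, the median of the other members, is 18.5 kcal/mol. This reaction's barrier from the calculation itself is 18.4 kcal/mol. Against the card's middle eight tenths this barrier lies inside the span. The estimate stands 0.1 kcal/mol too high, which is smaller than the 2.7 kcal/mol that the card errs by on the mean. At the saddle point, N2-C6 measures 2.03 Å to 2.17 Å in eight of ten of the card's reactions, 2.11 Å by the card's estimate and 2.13 Å in the calculation; N9-C8 measures 2.13 Å to 2.25 Å in eight of ten of the card's reactions, 2.20 Å by the card's estimate and 2.13 Å in the calculation. To within 0.03 Å the calculation has the two forming bonds equally long, whereas the estimate makes N9-C8 the longer.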